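Which bonds change in `c1ccc(-[c:6]2nc[cH:8][n:1][n:4]2)cc1.Br[C:7]#[CH:3]>>Br[c:7]1[cH:8]cn[c:6](-c2ccccc2)[cH:3]1.[N:1]#[N:4]`, and how far does the barrier of this step shift between two kinds of calculation?

Start with the bonds. Two have to be made, C6-C3 and C8-C7, and two have to be broken, C6-N4 and N1-C8. As drawn, from left to right, this step is a Diels-Alder reaction of a triazine or pyridazine with an alkyne in which dinitrogen leaves in the same kinetic step. From the saddle point the path followed at this level leads down to the aromatic ring and dinitrogen and passes the bicyclic adduct's geometry without stopping at a minimum.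

Now take the molecules one at a time. The ring molecule is the triazine `c1ccc(-[c:6]2nc[cH:8][n:1][n:4]2)cc1`, six atoms in a ring with three nitrogens. Going round from C6, which bears the phenyl group, the ring runs through an unlabelled nitrogen, an unlabelled carbon with its hydrogen, and C8 with its hydrogen, then N1 and N4, and N4 closes back onto C6. C6 and C8 stand across the ring from each other, with N1 and N4 between them on one side. The other molecule is bromoacetylene, `Br[C:7]#[CH:3]`, in which C7 bears the bromine, C3 bears a hydrogen, and a triple bond joins the two carbons. Breaking C6-N4 and N1-C8 frees N1 and N4 as dinitrogen, `[N:1]#[N:4]`, and N4-N1 is the triple bond of that molecule. The new ring is the pyridine `Br[c:7]1[cH:8]cn[c:6](-c2ccccc2)[cH:3]1`: C3 and C7 stand where N4 and N1 stood, C3 with its hydrogen now bonded to C6, and C7 with its bromine now bonded to C8.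

Counted from the separated molecules: electronic energies, gas phase, geometries from B3LYP-D3(BJ)/def2-SVP throughout. 20.8 kcal/mol at B3LYP-D3(BJ)/def2-SVP, 24.0 kcal/mol at ωB97M-V/def2-TZVP: this step's barrier moves by +3.2 kcal/mol between the two. In its class 296 steps are computed alike, median move +4.1 kcal/mol; between +3.0 kcal/mol and +6.4 kcal/mol fall eight of ten moves: this step lies inside that span. The class's median added to the barrier at B3LYP-D3(BJ)/def2-SVP estimates the barrier at ωB97M-V/def2-TZVP for a next step computed alike, 2.3 kcal/mol being the allowance: the sum lay that near in eight of ten or more of the steps counted. If nothing is added, this step's barrier at B3LYP-D3(BJ)/def2-SVP is 3.2 kcal/mol off the one at ωB97M-V/def2-TZVP; once the median is added the distance is 0.9 kcal/mol (the sum: 24.9 kcal/mol): within the allowance. This step is itself among the 296 steps counted.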